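`C=C/[CH:7]=[CH:1]\[CH:9]=[CH:6]/[CH2:2]c1ccc(C(F)(F)F)cc1>>C=C[CH2:7]/[CH:1]=[CH:9]\[CH:6]=[CH:2]\c1ccc(C(F)(F)F)cc1`

`C=C/[CH:7]=[CH:1]\[CH:9]=[CH:6]/[CH2:2]C1CCC1>>C=C[CH2:7]/[CH:1]=[CH:9]\[CH:6]=[CH:2]\C1CCC1`

Each of the two reactions drawn here, read from left to right, is a [1,5]-sigmatropic hydrogen shift.

The single change between the two structures is the group on C2: the 4-(trifluoromethyl)phenyl member bears a benzene ring with a trifluoromethyl group opposite its point of attachment, and the cyclobutyl member bears a saturated ring of four carbons. Everything else in the drawings is common to both. Each reactant is an open chain of seven carbons with three double bonds: a terminal vinyl unit, then C1-C7, then C6-C9. The chain ends at C2, a methylene carbon that carries H2 and the varied group. The reacting atoms run in a row, C2, C6, C9, C1, C7, and H2 passes from one end of this row to the other: H2-C7 forms and H2-C2 breaks. Along the row the drawn double bonds change places: C2-C6 rises to a double bond, C9-C1 rises to a double bond, C6-C9 drops to a single bond, and C1-C7 drops to a single bond. The varied group sits directly on a reacting atom, C2. Each product is again an open chain, in which C7 is a methylene carbon between the vinyl unit and a conjugated diene running C1, C9, C6, C2, with the group at the C2 end of that diene.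

Both members' barriers are counted from the reactant at its lowest located minimum; no structure is optimised anew for either level: the geometries are those of B3LYP-D3(BJ)/def2-SVP; which barrier is the lower is said only for gaps over 1.0 kcal/mol; the barriers are given in electronic energy, in the gas phase.

At B3LYP-D3(BJ)/def2-SVP the calculation gives 35.9 kcal/mol for the 4-(trifluoromethyl)phenyl member and 39.7 kcal/mol for the cyclobutyl member; the gap is 3.8 kcal/mol, and the lower barrier is the 4-(trifluoromethyl)phenyl member's.

For the 4-(trifluoromethyl)phenyl member the barrier at B3LYP-D3(BJ)/def2-TZVP is 37.5 kcal/mol, for the cyclobutyl member it is 41.0 kcal/mol: the two lie 3.5 kcal/mol apart, and the 4-(trifluoromethyl)phenyl member has the lower barrier.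

The barriers move by +1.6 kcal/mol for the 4-(trifluoromethyl)phenyl member and by +1.3 kcal/mol for the cyclobutyl member between B3LYP-D3(BJ)/def2-SVP and B3LYP-D3(BJ)/def2-TZVP; taken as the cyclobutyl member's barrier less the 4-(trifluoromethyl)phenyl member's, the gap is +3.8 kcal/mol at B3LYP-D3(BJ)/def2-SVP and +3.5 kcal/mol at B3LYP-D3(BJ)/def2-TZVP, a move of 0.3 kcal/mol.

Over 243 counted pairs, made of 139 reactions of this class, 1.5 kcal/mol is the median size of a barrier's move and 0.2 kcal/mol that of a gap's; eight of ten gaps move by 0.4 kcal/mol or less; 113 of the pairs have a gap that is called at B3LYP-D3(BJ)/def2-SVP: at B3LYP-D3(BJ)/def2-TZVP the order is kept in 102 of these, turned round in none and too close to call in 11; this pair is among those counted.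

Should a further pair of this class come up, the gap at B3LYP-D3(BJ)/def2-TZVP is usually found within 0.4 kcal/mol of the gap at B3LYP-D3(BJ)/def2-SVP; the barriers themselves move at least twice as far: 1.5 kcal/mol in the median against 0.2 kcal/mol; these numbers leave aside how near either level comes to the truth.

For this pair the gap's move is 0.3 kcal/mol: within the 0.4 kcal/mol that covers eight cases of ten; the order of the two holds, with the 4-(trifluoromethyl)phenyl member the lower at B3LYP-D3(BJ)/def2-SVP as at B3LYP-D3(BJ)/def2-TZVP.

How often such an estimate holds was counted on some computed cases of the class; for further cases it may hold less often.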